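How high is the barrier of this silicon shift, and which number should I call the barrier?

Let us start with the drawing, because everything you need to begin is there: `C1CC1[SiH2:6][CH2:3][C:7]#[N:9]>>C1CC1[SiH2:6][N:9]=[C:7]=[CH2:3]`. Si6 carries a cyclopropyl ring and two hydrogens, and it is bonded to the methylene carbon C3. C3 in turn is bonded to the cyano group, made up of C7 and N9. The Si6-N9 bond forms and the Si6-C3 bond breaks. C3-C7 rises to a double bond, and C7-N9 drops from a triple to a double bond.

The step drawn here, read from left to right, is a 1,3 shift of silicon from carbon to nitrogen in alpha-silyl nitriles.

From the structures one would expect Si6 to bridge C3 and N9 at the saddle point. The forecaster reasoned that silicon can expand its coordination. Bending the nitrile back toward silicon should cost some distortion. The cyclopropyl ring should act as a spectator. The forecaster expected a barrier above that of simple proton shifts and below the homolysis of a silicon-carbon bond.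

The forecaster weighed two effects for the energy of the step. It argued that the silicon-nitrogen bond should be stronger than the silicon-carbon bond. It also reasoned that giving up the nitrile should cost energy. It judged that this cost should dominate and that the product would lie uphill of the reactant.

Now to the calculation: the level is ωB97M-V/def2-TZVP//B3LYP-D3(BJ)/def2-SVP in the gas phase, the energies are given in electronic energy and a barrier is counted from the reactant at its lowest located minimum, unless something else is named. Starting from the bare electronic energy, the calculation finds a barrier that comes to 51.0 kcal/mol in electronic energy above the reactant at its lowest located minimum at ωB97M-V/def2-TZVP//B3LYP-D3(BJ)/def2-SVP in the gas phase. The blind forecast of 33.0 kcal/mol for the barrier in electronic energy above the reactant at its lowest located minimum at ωB97M-V/def2-TZVP//B3LYP-D3(BJ)/def2-SVP in the gas phase came out 18.0 kcal/mol too low.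

You asked which number to use, so let us walk through the kinds of energy. The zero-point term comes in first, and here we have a barrier that comes to 49.6 kcal/mol in electronic energy with zero-point energy above the reactant at its lowest located minimum at ωB97M-V/def2-TZVP//B3LYP-D3(BJ)/def2-SVP in the gas phase. Enthalpy comes next, with a barrier that comes to 49.3 kcal/mol in enthalpy above the reactant at its lowest located minimum at ωB97M-V/def2-TZVP//B3LYP-D3(BJ)/def2-SVP in the gas phase. Free energy then appears as a barrier that comes to 50.2 kcal/mol in free energy (harmonic, 1 atm) above the reactant at its lowest located minimum at ωB97M-V/def2-TZVP//B3LYP-D3(BJ)/def2-SVP in the gas phase. The barrier, counted from the reactant at its lowest located minimum, moves by 0.8 kcal/mol when free energy (harmonic, 1 atm) takes the place of electronic energy at B3LYP-D3(BJ)/def2-SVP in the gas phase: the two values count as about the same. Treating the low modes after Grimme leaves us with a barrier that comes to 50.1 kcal/mol in free energy (low modes after Grimme, 1 atm) above the reactant at its lowest located minimum at ωB97M-V/def2-TZVP//B3LYP-D3(BJ)/def2-SVP in the gas phase.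

A standard state names the concentration or pressure at which each species is counted, and a free energy carries that reference with it. The harmonic treatment on the molar state shows a barrier that comes to 50.2 kcal/mol in free energy (harmonic, 1 M) above the reactant at its lowest located minimum at ωB97M-V/def2-TZVP//B3LYP-D3(BJ)/def2-SVP in the gas phase. The Grimme treatment on that state shows a barrier that comes to 50.1 kcal/mol in free energy (low modes after Grimme, 1 M) above the reactant at its lowest located minimum at ωB97M-V/def2-TZVP//B3LYP-D3(BJ)/def2-SVP in the gas phase.

Then there is the starting point of the count. The path has a minimum of its own at the reactant end, and from there the calculation has a barrier that comes to 50.4 kcal/mol in electronic energy above the minimum at the reactant end of the path at ωB97M-V/def2-TZVP//B3LYP-D3(BJ)/def2-SVP in the gas phase.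

Where does the step lead? The path ends with a reaction energy that comes to 9.3 kcal/mol in electronic energy between the minima at the two ends of the path at ωB97M-V/def2-TZVP//B3LYP-D3(BJ)/def2-SVP in the gas phase. We also have a reaction energy that comes to 7.9 kcal/mol in electronic energy between the minima at the two ends of the path at B3LYP-D3(BJ)/def2-SVP in the gas phase. Another count yields a reaction energy that comes to 9.8 kcal/mol in electronic energy between the reactant and the product, each at its lowest located minimum at ωB97M-V/def2-TZVP//B3LYP-D3(BJ)/def2-SVP in the gas phase. The blind forecast of 4.0 kcal/mol for the reaction energy in electronic energy between the reactant and the product, each at its lowest located minimum at ωB97M-V/def2-TZVP//B3LYP-D3(BJ)/def2-SVP in the gas phase came out 5.8 kcal/mol too low.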